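In `C[CH2:6][NH:1]/[C:2](O)=[N:4]/N>>[H]/[N:1]=[C:2](\O)[N:4](N)[CH2:6]C`, the bond C6-N4 has to be made and the bond C6-N1 has to be broken. The class of this step gathers steps that start from one molecule, drawn from two public data sets and recomputed alike, in each of which, as here, a carbon-nitrogen bond forms, a carbon-nitrogen bond breaks, a carbon-nitrogen single bond becomes a double bond and a carbon-nitrogen double bond becomes a single bond. In the steps of one class the same bonds change and the same ones share an atom; the members have at most 9 non-hydrogen atoms.

What does the starting molecule carry at its reacting atoms? C2 stands between the two nitrogens N1 and N4, joined to N1 by a single bond and to N4 by a double bond, and it bears a hydroxyl group. N1 bears one hydrogen and an ethyl group, attached through its methylene carbon C6. C6 carries the methyl group of that ethyl chain and two hydrogens. N4 bears an amino group, through a nitrogen-nitrogen single bond.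

Which group changes its nitrogen? The ethyl group does: C6 leaves N1 and ends up on N4, across C2.

What becomes of the two bonds to C2? N1-C2 rises to a double bond and C2-N4 drops to a single bond.

Which atoms take part at the saddle point? There C6, N1, C2 and N4, the reacting atoms, form a ring of four atoms.

What is new in the product? N4 now bears the ethyl group beside the amino group, and N1 bears a lone hydrogen.

Counted from the minimum at the reactant end of the path: electronic energies, gas phase, geometries from B3LYP-D3(BJ)/def2-SVP throughout.

At B3LYP-D3(BJ)/def2-SVP this step's barrier is 73.9 kcal/mol, at ωB97M-V/def2-TZVP 77.3 kcal/mol: a move by +3.4 kcal/mol. In its class, 83 steps computed alike, the same change comes to -0.6 kcal/mol in the median and to between -2.2 kcal/mol and +4.5 kcal/mol in eight of ten: this step lies inside that span. The class's median move, -0.6 kcal/mol, is smaller than the allowance, so it is the allowance that counts; what carries over to a next step computed alike is the barrier at B3LYP-D3(BJ)/def2-SVP plus the class's median, with an allowance of 5.1 kcal/mol, as an estimate of the barrier at ωB97M-V/def2-TZVP: it held in eight of ten or more of these steps. With nothing added this step's barriers at B3LYP-D3(BJ)/def2-SVP and at ωB97M-V/def2-TZVP lie 3.4 kcal/mol apart; the sum with the median, 73.3 kcal/mol, is 4.0 kcal/mol off, within the allowance; on this step the median added makes the miss larger, not smaller. This step belongs to the 83 steps counted.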